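Which bonds are new and which are gone on the product side of `CCC[NH2+:4][BH3-:8].C1CC1[N:6]=[CH2:7]>>CCC[NH:4][BH2:8].C1CC1[NH:6][CH3:7]`?

A propyl chain sits on N4, which also bears H4, a second hydrogen and B8; B8 carries H8 and two further hydrogens. As drawn, N4 has a formal positive charge and B8 a formal negative charge. In the other molecule, a three-membered carbon ring sits on N6, and N6 is double-bonded to C7, a methylene end with two hydrogens. The step drawn here, read from left to right, is a transfer of two hydrogens from an amine borane to an imine.

On the product side, the boron compound is a neutral molecule: N4 carries the propyl chain, one hydrogen and B8, and B8 carries two hydrogens. Neither N4 nor B8 has a formal charge here. The other product is an amine: N6 carries the three-membered ring, the former H4 and C7, and C7 is a methyl group that includes H8. H4 passes from N4 to N6: H4-N4 breaks and H4-N6 forms. H8 passes from B8 to C7: B8-H8 breaks and H8-C7 forms. C7-N6 drops to a single bond.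

The energies are electronic, in the gas phase; each reaction energy is taken between the separate, relaxed molecules of the two sides; both levels are run on one set of geometries, from B3LYP-D3(BJ)/def2-SVP. The reaction energy of this step is -29.5 kcal/mol at M06-2X/def2-TZVP, -28.6 kcal/mol at ωB97M-V/def2-TZVP: a shift of +0.9 kcal/mol. In this class, with 127 steps counted, shifts run from +0.8 kcal/mol to +1.6 kcal/mol in eight cases of ten, with a median of +1.2 kcal/mol; among those counted, this step lies inside that span. For a further step in this class, add 1.2 kcal/mol to its reaction energy at M06-2X/def2-TZVP to estimate the one at ωB97M-V/def2-TZVP, give or take 0.4 kcal/mol, as far as that span reaches from the median; that margin is on the change of level alone. On this step: -29.5 kcal/mol plus 1.2 kcal/mol gives -28.3 kcal/mol, against -28.6 kcal/mol at ωB97M-V/def2-TZVP; the two values lie 0.3 kcal/mol apart, inside the margin.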